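Which bonds change in the step `C[S@@H+:8][Si-:2](C1CC1)C1CC1>>C[S:8][SiH:2](C1CC1)C1CC1`, and what does the calculation report for its two sides?

Si2-H8 is the bond to be made, and S8-H8 is the bond to be broken. The step drawn here, read from left to right, is a shift of a hydrogen from sulfur to silicon in the Lewis adduct of a silylene with a single thiol molecule, the second half of the insertion into the S-H bond, computed in the gas phase.

On the left stands `C[SH+:8][Si-:2](C1CC1)C1CC1`, a single molecule with two formal charges of opposite sign: S8 bears the positive one and Si2 the negative one. S8 carries the methyl group and H8, and the labelled drawing gives it a defined configuration. Si2 carries two cyclopropyl rings and has three drawn bonds, as does S8. On the right stands `C[S:8][SiH:2](C1CC1)C1CC1`, again a single molecule, with neither formal charge. The drawing shows no configuration at S8 on this side. The former H8 stands on Si2 here; Si2 has four drawn bonds and S8 has two.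

Both reaction energies are differences between the reactant and the product, each at its lowest located minimum, product side less reactant side; energies, geometries and harmonic frequencies alike come from B3LYP-D3(BJ)/def2-SVP, gas phase; throughout this class one molecule becomes another; for the free energies every species is an ideal gas at 1 atm and 298.15 K; the entropy term is minus the temperature times the change of entropy, product side less reactant side, a plus sign for entropy lost. For this step the calculation gives a reaction energy of -49.0 kcal/mol in electronic energy and of -47.8 kcal/mol in free energy: its correction is +1.2 kcal/mol. By itself the entropy term is +0.9 kcal/mol: no molecule is gained or lost, so almost none of the free motion becomes vibration, or vibration free motion; the remaining +0.3 kcal/mol of the correction comes from zero-point energy and thermal enthalpy. Whatever the class, over 17,607 computed steps in which one molecule becomes another, the largest with 26 non-hydrogen atoms, the median of the corrections is +0.1 kcal/mol and four in five fall between -1.6 kcal/mol and +3.1 kcal/mol; for a step whose class is not counted, that gives the rule by the count of molecules: the electronic reaction energy as it stands, margin 3.0 kcal/mol. Taken by itself, this class has 141 counted steps with a median correction of +1.3 kcal/mol, and +0.5 kcal/mol to +2.2 kcal/mol holds four in five; the step told here stands inside that range. The reaction energy in free energy of a further step of this class is estimated as its electronic reaction energy plus 1.3 kcal/mol, the margin being 0.9 kcal/mol, that range's farthest reach from its median, which covers at least four in five of the counted steps; the two margins come from how far the corrections scatter; the error of the level itself is in neither; the class's margin, 0.9 kcal/mol, is more than half of its median correction's 1.3 kcal/mol: the class's rule tells the sign of the correction rather than its size. Worked on this step, the rule by the count of molecules keeps -49.0 kcal/mol; the calculation has -47.8 kcal/mol; the two lie 1.2 kcal/mol apart, inside the count's margin of 3.0 kcal/mol. By the class's rule the estimate is -49.0 kcal/mol plus 1.3 kcal/mol, or -47.7 kcal/mol: a gap of 0.1 kcal/mol to the computed -47.8 kcal/mol, inside that rule's margin of 0.9 kcal/mol; of the two the class's rule lands nearer.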